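Read as drawn, `CC(=O)[CH:7]=[N+:4]=[N-:2].COC(OC)/[CH:3]=[CH:9]/C>>COC(OC)[C@@H:3]1[N:2]=[N:4][C@H:7](C(C)=O)[C@H:9]1C` places an acetyl group and a hydrogen on C7, the carbon of the diazo compound, which is bonded to N4, with N2 at the far end of the nitrogen chain. In the alkene, C3 carries a dimethoxymethyl group and C9 carries a methyl group. Two bonds form, C7-C9 and N2-C3, and the product is a ring of five atoms: C3, N2, N4, C7 and C9. C7-N4 and C9-C3 each drop to a single bond. The step drawn here, read from left to right, is a 1,3-dipolar cycloaddition of a diazo compound to an alkene.

How high is the saddle point between these structures? Does that height come as one number or as several, and how does each kind of energy place it?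

Energies are given in electronic energy at ωB97M-V/def2-TZVP//B3LYP-D3(BJ)/def2-SVP in the gas phase and a barrier is counted from the separated molecules, unless something else is named. On that footing, the calculation finds a 16.9 kcal/mol barrier above the separated molecules, in electronic energy at ωB97M-V/def2-TZVP//B3LYP-D3(BJ)/def2-SVP in the gas phase. Zero-point energy is the first correction, and with it the step has an 18.6 kcal/mol barrier above the separated molecules, in electronic energy with zero-point energy at ωB97M-V/def2-TZVP//B3LYP-D3(BJ)/def2-SVP in the gas phase. Enthalpy is the next kind of energy, and here the step has a 17.9 kcal/mol barrier above the separated molecules, in enthalpy at ωB97M-V/def2-TZVP//B3LYP-D3(BJ)/def2-SVP in the gas phase. Free energy then brings a 32.4 kcal/mol barrier above the separated molecules, in free energy (harmonic, 1 atm) at ωB97M-V/def2-TZVP//B3LYP-D3(BJ)/def2-SVP in the gas phase. For the same change of kind, going from electronic energy to free energy (harmonic, 1 atm) at B3LYP-D3(BJ)/def2-SVP in the gas phase raises the barrier, counted from the separated molecules, by 15.5 kcal/mol.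

The treatment of low modes after Grimme gives each vibration an entropy between that of a harmonic oscillator and that of a free rotor, closer to the rotor the softer the vibration, while zero-point energy and enthalpy stay harmonic. With that treatment, the saddle point carries a 33.0 kcal/mol barrier above the separated molecules, in free energy (low modes after Grimme, 1 atm) at ωB97M-V/def2-TZVP//B3LYP-D3(BJ)/def2-SVP in the gas phase.

The standard state is the remaining choice. Taken at the other standard state, the harmonic treatment gives a 30.5 kcal/mol barrier above the separated molecules, in free energy (harmonic, 1 M) at ωB97M-V/def2-TZVP//B3LYP-D3(BJ)/def2-SVP in the gas phase. The low modes after Grimme, at that same standard state, give a 31.1 kcal/mol barrier above the separated molecules, in free energy (low modes after Grimme, 1 M) at ωB97M-V/def2-TZVP//B3LYP-D3(BJ)/def2-SVP in the gas phase.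

Where does the step lead? The step has a reaction energy that comes to -19.6 kcal/mol between the minima at the two ends of the path, in electronic energy at B3LYP-D3(BJ)/def2-SVP in the gas phase. It also has a reaction energy that comes to -28.0 kcal/mol between the minima at the two ends of the path, in electronic energy at ωB97M-V/def2-TZVP//B3LYP-D3(BJ)/def2-SVP in the gas phase.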